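The bonds to be broken and remade are read from the labelled reaction `COC(=O)C[C:3]1=[C:4](Cl)[CH2:2][S:8](=O)(=O)[CH2:5]1>>COC(=O)C[C:3]([C:4](Cl)=[CH2:2])=[CH2:5].O=[S:8]=O`. The step drawn here, read from left to right, is a cheletropic loss of sulfur dioxide from a 3-sulfolene to a diene. The reactant `COC(=O)C[C:3]1=[C:4](Cl)[CH2:2][S:8](=O)(=O)[CH2:5]1` is a five-membered ring of four carbon atoms and one sulfur atom. Read round the ring, the atoms run S8, C2, C4, C3, C5, and C5 is bonded back to S8. S8 carries two oxygen atoms, each drawn with a double bond, and its two ring neighbours, C2 and C5, are methylene carbons. The one double bond of the ring joins C3 and C4, and neither of these two atoms bears hydrogen. C4 bears a chlorine atom. C3 bears a side chain: a methylene group attached to the carbonyl carbon of a methyl ester. No atom of that side chain carries a label, and none of its bonds changes in this step. Two bonds break, C2-S8 and C5-S8, and these are the two bonds that tie sulfur into the ring. The remaining changes lie along the carbon chain C2, C4, C3, C5. C2-C4 rises to a double bond, C3-C5 rises to a double bond, and C4-C3 drops to a single bond. S8 departs with its two oxygen atoms as sulfur dioxide, `O=S=O`. The organic product `[CH2:2]=[C:4](Cl)[C:3](=[CH2:5])CC(=O)OC` is an open chain whose new double bonds are C2-C4 and C3-C5: C2 and C5 are now terminal methylene ends, joined by those double bonds to C4, with its chlorine, and C3, with its ester side chain. Barriers from the reactant at its lowest located minimum, in electronic energy, in the gas phase, on geometries optimised at B3LYP-D3(BJ)/def2-SVP. 19.8 kcal/mol at B3LYP-D3(BJ)/def2-SVP, 35.4 kcal/mol at ωB97M-V/def2-TZVP: this step's barrier moves by +15.6 kcal/mol between the two. Among the 477 steps of its class computed alike the median move is +14.2 kcal/mol; between +13.2 kcal/mol and +15.4 kcal/mol lie eight of ten: this step lies over the upper end of that span. What to allow for on a next step of this class computed alike: 1.2 kcal/mol around the barrier at B3LYP-D3(BJ)/def2-SVP with the class's median added, as in eight of ten or more of these steps. For this step the sum did not come within the allowance: 34.0 kcal/mol, 1.4 kcal/mol from its barrier at ωB97M-V/def2-TZVP.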